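In `Fc1ccc([C:4]#[N+:8][CH2-:7])cc1.O=C1OC[CH:1]=[CH:6]1>>O=C1OC[C@@H:1]2[CH2:7][N:8]=[C:4](c3ccc(F)cc3)[C@H:6]12`, two bonds have to be made: C4-C6 and C7-C1. C4 and C7 are the two ends of `[CH2-:7][N+:8]#[C:4]c1ccc(F)cc1`, with N8 between them, and C6 and C1 are the two doubly bonded ring carbons of `O=C1[CH:6]=[CH:1]CO1`. C6-C1 drops to a single bond, and C4-N8 drops from a triple to a double bond. The product `O=C1OC[C@@H]2CN=C(c3ccc(F)cc3)[C@H]12` holds two five-membered rings that share one bond.

Now the one change. The molecule above carries a 4-fluorophenyl group on C4, `[CH:4]#[N+:8][CH2-:7]` carries a hydrogen there, and the ring partner stays as it was; the product of this second reaction is `O=C1OC[C@H:1]2[CH2:7][N:8]=[CH:4][C@@H:6]12`. The varied group sits directly on an atom that gains a bond: C4, one end of C4-C6. C7, the other end of the same molecule, lies two bonds from C4.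

A careful reader has several things to pin down before saying anything about this group. Does a group on C4 alter the barrier at all, and by how much? If it does, does C4-C6 stand anywhere else at the transition state? Does C7-C1, at the other end, go with it? Does the charge on C4 differ? Where does each reaction end?

The barrier is the first thing to settle, and here the level is ωB97M-V/def2-TZVP//B3LYP-D3(BJ)/def2-SVP in the gas phase, energies are told in electronic energy and a barrier is measured from the separated molecules, save where something else is named. As for the group on C4, going from the hydrogen member to the 4-fluorophenyl member lowers the barrier in electronic energy above the separated molecules at ωB97M-V/def2-TZVP//B3LYP-D3(BJ)/def2-SVP in the gas phase by 4.3 kcal/mol, from 4.9 kcal/mol to 0.6 kcal/mol.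

A barrier alone leaves the atoms unseen. The atoms come next, and bond orders are Wiberg bond orders in the IAO basis and charges are IAO charges, at B3LYP-D3(BJ)/def2-SVP. Which of the two new bonds has come further in the hydrogen member? C7-C1 and C4-C6 are about equally far along at the transition state of the hydrogen member. And how do the two members compare, bond by bond and atom by atom? The two members are about the same in the share of its change in bond order that C4-C6 has made, the share of its change in bond order that C7-C1 has made, the charge on C7, the charge on C6 and the charge on C1, all at the transition state. On the place of the saddle point along the path, the transition state is early in both members.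

One atom stands outside that list: C4, the atom that carries the group. Here the charge on C4 at the transition state of the 4-fluorophenyl member, 0.07 e, is more positive than that at the transition state of the hydrogen member, -0.07 e.

Where does each reaction end? Here the reaction energy in electronic energy between the separate, relaxed molecules of the two sides at ωB97M-V/def2-TZVP//B3LYP-D3(BJ)/def2-SVP in the gas phase for the hydrogen member, -73.3 kcal/mol, is higher than that for the 4-fluorophenyl member, -75.2 kcal/mol.

One check remains, on the energies themselves. What do the two barriers look like at the level of the geometries? The barrier in electronic energy above the separated molecules at B3LYP-D3(BJ)/def2-SVP in the gas phase for the hydrogen member, 2.0 kcal/mol, is higher than that for the 4-fluorophenyl member, -4.3 kcal/mol.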